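The groups at the reacting atoms can be read off the reaction as drawn, `CC(=O)[N-:2]/[N+:1](C)=[N:9]/C(F)(F)F.N#CC[C:4]#[CH:7]>>CC(=O)[N:2]1[N:1](C)[N:9](C(F)(F)F)[C:4](CC#N)=[CH:7]1`. As drawn, from left to right, this step is a 1,3-dipolar cycloaddition of an azimine to an alkyne. In the azimine `CC(=O)[N-:2]/[N+:1](C)=[N:9]/C(F)(F)F`, the chain of three nitrogens runs N2, N1, N9. The terminal atom N2 carries the formal negative charge and an acetyl group, attached through its carbonyl carbon. The central atom N1 carries the formal positive charge and a methyl group; it is joined to N2 by a single bond and to N9 by a double bond. The other terminal atom, N9, bears the trifluoromethyl group. In the alkyne `N#CC[C:4]#[CH:7]`, C4 and C7 are joined by a triple bond. C7 is the terminal carbon and bears one hydrogen, whereas C4 bears a methylene group that carries the cyano group. Two bonds form, N9-C4 and N2-C7, and each links one end of the nitrogen chain to one alkyne carbon. N9-N1 drops to a single bond, and C4-C7 goes from a triple to a double bond. The product `CC(=O)[N:2]1[N:1](C)[N:9](C(F)(F)F)[C:4](CC#N)=[CH:7]1` is a five-membered ring of N2, N1, N9, C4 and C7. It carries no formal charges. One level serves throughout, B3LYP-D3(BJ)/def2-SVP, and the energies are electronic; the geometries are those optimised in the gas phase, and a solvent model enters by single-point energies on them; a barrier is counted from the separated molecules. From the gas phase to a conductor-like polarizable continuum model of toluene this step's barrier goes from 5.0 kcal/mol to 6.8 kcal/mol, and the shift is +1.8 kcal/mol. Across the 406 steps counted in this class, the shift of the barrier has +2.0 kcal/mol as its median and +0.8 kcal/mol to +3.3 kcal/mol as the span of eight in ten; this step is one of the counted; it lies within that span. As for a further step of this class, to get the barrier in the conductor-like model of toluene, add 2.0 kcal/mol to the one in the gas phase; the margin on that is 1.3 kcal/mol, the farthest that the span runs from its median; the margin takes up the spread of the shift: how near a continuum model comes to a real solvent is another matter; the margin of this class is larger than half of its median shift (1.3 kcal/mol against 2.0 kcal/mol): in eight of ten counted steps the barrier shifts the same way, by +0.8 kcal/mol at one end and +3.3 kcal/mol at the other. For the step at hand, 5.0 kcal/mol plus 2.0 kcal/mol gives 7.0 kcal/mol; the barrier computed in the conductor-like model of toluene is 6.8 kcal/mol; the two lie 0.2 kcal/mol apart, inside the margin; the barrier in the gas phase, left as it is, lies 1.8 kcal/mol from the value computed in the conductor-like model of toluene. With the geometries unchanged, a better level, ωB97M-V/def2-TZVP, gives this step a gas-phase barrier of 12.4 kcal/mol.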